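`c1cc([C:10](=[CH:5]/[CH:9]=[CH2:11])/[CH:7]=[CH:8]\[CH3:6])ccn1`

The bonds to account for are H6-C11, which forms, and H6-C6, which breaks, in `c1cc([C:10](=[CH:5]/[CH:9]=[CH2:11])/[CH:7]=[CH:8]\[CH3:6])ccn1>>c1cc([C:10](/[CH:5]=[CH:9]\[CH3:11])=[CH:7]/[CH:8]=[CH2:6])ccn1`. I read that as one hydrogen travelling from end to end of a chain of seven carbons: C6, C8, C7, C10, C5, C9, C11, with a pyridine ring on C10. C6 starts as a methyl carbon and C11 as a terminal methylene, and on the right-hand side the two have swapped roles. The double bonds have to shift as well: C6-C8, C7-C10 and C5-C9 each rise to a double bond, while C8-C7, C10-C5 and C9-C11 each drop to a single bond. Strip off the labels and both sides are one and the same molecule, `C=C/C=C(\C=C/C)c1ccncc1`.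

The step drawn here, read from left to right, is a [1,7]-sigmatropic hydrogen shift.

How high is the barrier, and which of the figures for this one saddle point is the one to quote? The level is ωB97M-V/def2-TZVP//B3LYP-D3(BJ)/def2-SVP in the gas phase and the energies are given in electronic energy, unless something else is named; a barrier is counted from the reactant at its lowest located minimum. The move of H6 from C6 to C11 costs a 27.3 kcal/mol barrier in electronic energy above the reactant at its lowest located minimum at ωB97M-V/def2-TZVP//B3LYP-D3(BJ)/def2-SVP in the gas phase.

Now the other kinds of energy, one at a time. Next comes a 25.2 kcal/mol barrier in electronic energy with zero-point energy above the reactant at its lowest located minimum at ωB97M-V/def2-TZVP//B3LYP-D3(BJ)/def2-SVP in the gas phase. After that stands a 24.1 kcal/mol barrier in enthalpy above the reactant at its lowest located minimum at ωB97M-V/def2-TZVP//B3LYP-D3(BJ)/def2-SVP in the gas phase. The figure that enters a rate is the cost of climbing to the saddle point once thermal motion at a given temperature is counted in. For this molecule that comes to a 27.1 kcal/mol barrier in free energy (harmonic, 1 atm) above the reactant at its lowest located minimum at ωB97M-V/def2-TZVP//B3LYP-D3(BJ)/def2-SVP in the gas phase. Handling the low modes the other way brings a 26.8 kcal/mol barrier in free energy (low modes after Grimme, 1 atm) above the reactant at its lowest located minimum at ωB97M-V/def2-TZVP//B3LYP-D3(BJ)/def2-SVP in the gas phase. Changing the standard state brings us to a 27.1 kcal/mol barrier in free energy (harmonic, 1 M) above the reactant at its lowest located minimum at ωB97M-V/def2-TZVP//B3LYP-D3(BJ)/def2-SVP in the gas phase. Its partner figure is a 26.8 kcal/mol barrier in free energy (low modes after Grimme, 1 M) above the reactant at its lowest located minimum at ωB97M-V/def2-TZVP//B3LYP-D3(BJ)/def2-SVP in the gas phase.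

From where is the count made? One molecule reacts here, so there are no separate partners to count from. The minimum at the reactant end of the path is a starting point of its own, and from it the climb comes out as a 23.6 kcal/mol barrier in electronic energy above the minimum at the reactant end of the path at ωB97M-V/def2-TZVP//B3LYP-D3(BJ)/def2-SVP in the gas phase.

Where does the step lead? The calculation gives a 0.0 kcal/mol reaction energy in electronic energy between the minima at the two ends of the path at B3LYP-D3(BJ)/def2-SVP in the gas phase. The step ends with a 0.0 kcal/mol reaction energy in electronic energy between the minima at the two ends of the path at ωB97M-V/def2-TZVP//B3LYP-D3(BJ)/def2-SVP in the gas phase.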